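`C[C:1]1=[C:5](Br)[C@@H:9]2[CH:6]=[CH:8][C@H:4]1[C:11](=O)[O:3]2`

C4 carries the carbonyl carbon C11 and C9 carries the ring oxygen O3; next to them stand C1 with a methyl group and C5 with a bromine atom, and the reaction as drawn is `C[C:1]1=[C:5](Br)[C@@H:9]2[CH:6]=[CH:8][C@H:4]1[C:11](=O)[O:3]2>>O=[C:11]=[O:3].C[c:1]1[cH:4][cH:8][cH:6][cH:9][c:5]1Br`. The step drawn here, read from left to right, is a retro-Diels-Alder loss of carbon dioxide from the bicyclic adduct of a 2-pyrone and an alkyne. On the left stands one molecule, a bicycle with C4 and C9 as its bridgeheads and three bridges between them: the two carbons C1 and C5 joined by a double bond, the two carbons C8 and C6 joined by a double bond, and the pair C11 and O3, with a further carbonyl oxygen on C11. On the right stand two molecules: carbon dioxide, built from C11, O3 and that carbonyl oxygen, and ortho-bromotoluene, whose benzene ring is made up of C1, C4, C8, C6, C9 and C5. Two bonds break, C4-C11 and C9-O3. No two atoms that are unconnected in the reactant are bonded to each other in the products. O3-C11 rises to a double bond in carbon dioxide. The ring bonds C4-C8, C4-C1, C6-C9 and C9-C5, drawn single in the reactant, gain double-bond character in the benzene ring, and C1-C5 and C8-C6, drawn double in the reactant, become ring bonds of that same benzene ring. Geometries, harmonic frequencies and energies are all computed at B3LYP-D3(BJ)/def2-SVP in the gas phase; in this class one molecule becomes two; both reaction energies are differences between the separate, relaxed molecules of the two sides, product side less reactant side. In electronic energy the reaction energy is -47.1 kcal/mol, with zero-point energy -49.3 kcal/mol: this step's correction comes to -2.2 kcal/mol. The correction is a change in zero-point energy, the energy that every vibration keeps even at absolute zero: two molecules made from one have fewer vibrations together than the one had. Over 8,144 computed steps of every class in which one molecule becomes two (up to 24 non-hydrogen atoms), the median of the corrections is -3.8 kcal/mol and four in five fall between -5.0 kcal/mol and -2.4 kcal/mol; without a class to go by, the estimate is the electronic reaction energy less 3.8 kcal/mol, give or take 1.4 kcal/mol. Among 367 counted steps of this class the median correction is -2.1 kcal/mol; -2.4 kcal/mol to -1.6 kcal/mol holds four in five; the step told here stands inside that range. The class's rule gives a further step's reaction energy with zero-point energy as its electronic reaction energy less 2.1 kcal/mol, give or take 0.5 kcal/mol (how far that range reaches from its median); it is the correction's spread that the margin measures: how accurate the reaction energy is at this level is another matter. Worked on this step, the rule by the count of molecules gives -50.9 kcal/mol; computed: -49.3 kcal/mol; 1.6 kcal/mol apart, outside the count's margin of 1.4 kcal/mol. With the class known, -47.1 kcal/mol less 2.1 kcal/mol comes to -49.2 kcal/mol, which leaves 0.1 kcal/mol to the computed -49.3 kcal/mol, inside the class's margin of 0.5 kcal/mol; of the two the class's rule lands nearer.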